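A: How high is the barrier in this molecule?

B: Start with the drawing: `c12c(cccc2[n:2](cc1)[CH:3]1[CH2:8][CH2:6][N:9]([CH2:5][CH2:4]1)[C:7](=[O:1])C1CCCC1)NC(c1cccc(C#N)c1)=O`.

A: What moves?

B: The step is a piperidine ring passing out of its chair. Its atoms run C4-C5-N9-C6-C8-C3, and C3 closes back onto C4. N9 carries the carbonyl carbon C7, which bears O1 and a cyclopentyl group. C3 carries N2 of an indole, and the benzene ring of that indole holds an amide arm ending in a cyanophenyl group. The chair is the one in which N2 on C3 is equatorial. From the chair the ring moves to a boat-like form.

A: What supplied the numbers?

B: Behind both energies and geometries stands a neural network potential, OrbMol v2.

A: The forecaster saw only the drawing and the motion. It read N9 as an amide nitrogen, flattened by conjugation with the carbonyl C7-O1, and reasoned that this nitrogen already carried part of the flattening the transition region needed. It also judged that the nitrogen removed some eclipsing about C5-N9 and C6-N9, which should put the barrier a little below that of a plain saturated ring, though eclipsing around C3, C4 and C8 remained. The indole on C3 was expected to stay pseudo-equatorial in the twist-boat, away from the flagpole positions, and to add only a small penalty. The cyclopentyl group was taken for a spectator, and the contacts of the amide with the hydrogens on C5 and C6 were thought to change hardly at all. The benzamide arm seemed too remote to offer anything beyond minor dispersion contacts. The forecaster therefore placed the end form a little under the value for the carbocycle and the transition region near a half-chair or envelope flattened around C3.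

B: Gas-phase electronic energy is meant, counted from the starting minimum, unless said otherwise. The computation gives an 8.5 kcal/mol barrier in electronic energy. The path was followed from a single initial conformer. On the barrier in electronic energy the forecaster gave 10.0 kcal/mol, which is 1.5 kcal/mol too high. The step carries 8.3 kcal/mol as the free energy of activation at 298 K (low modes after Grimme).

A: Where does the end lie?

B: The end lies 5.0 kcal/mol above the start in electronic energy. On the end minus the start in electronic energy the forecaster named 4.6 kcal/mol, which is 0.4 kcal/mol too low. The free energy of the step at 298 K comes to 4.3 kcal/mol. That leaves 3.5 kcal/mol in electronic energy for the reverse step.

A: What does the ring do along the way?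

B: The total pucker of the ring moves from 0.56 Å through 0.59 Å at the top of the barrier to 0.75 Å. The total of the bond angles around N9 goes from about 360° in the chair to 360° at the top of the barrier and to about 360° in the boat-like form. At the top of the barrier the departure from flat about N9-C7 comes to about 5°.

A: What stands behind these energies?

B: The potential was built to copy ωB97M-V with def2-TZVPD.

A: Where does the path stop?

B: The inverted chair lies beyond this step and was not calculated.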